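Which bonds have to be made and broken in `O=[C:9]=[CH:3]Cl.ClC=[C:4]=[O:7]>>O=[C:9]1[C@@H:3](Cl)/[C:4](=C\Cl)[O:7]1`, and what sits at the reacting atoms? The step drawn here, read from left to right, is a [2+2] cycloaddition of two ketenes to a 4-alkylidene beta-lactone (the diketene type). C3-C4 and C9-O7 have to be made, and no atom leaves its partner. C3-C9 and C4-O7 each drop to a single bond. Both reactants are chloroketene, drawn twice with different labels. In one molecule, C9 is the central ketene carbon and C3 is the end carbon, bearing hydrogen and chlorine. In the other, C4 is the central carbon, O7 is its oxygen, and the unlabelled end carbon bears hydrogen and chlorine. The product is one molecule with a four-membered ring. That ring consists of C9, C3, C4 and O7. C9 carries a carbonyl oxygen outside the ring, C3 is a drawn stereocentre bearing hydrogen and chlorine, and C4 carries an exocyclic double bond to the chlorine-bearing carbon, with its geometry drawn as fixed. All energies are electronic energies in the gas phase; by reaction energy is meant the difference between the separate, relaxed molecules of the two sides; only the level of the energy changes: the geometries are those of B3LYP-D3(BJ)/def2-SVP. From B3LYP-D3(BJ)/def2-SVP to B3LYP-D3(BJ)/def2-TZVP this step's reaction energy goes from -37.3 kcal/mol to -31.4 kcal/mol; the shift is +5.9 kcal/mol. Within the class, over 134 counted steps, the shift has its median at +6.4 kcal/mol; +5.9 kcal/mol to +7.2 kcal/mol holds eight of ten; among those counted, this step lies at the lower end of that span. As to a further step of the class, the estimate of the reaction energy at B3LYP-D3(BJ)/def2-TZVP is the value at B3LYP-D3(BJ)/def2-SVP plus 6.4 kcal/mol, usually to within 0.8 kcal/mol, that span's farthest reach from its median; the margin is on the shift between the two levels alone, not on how accurate either level is. For this step the rule yields -37.3 kcal/mol plus 6.4 kcal/mol, that is -30.9 kcal/mol; the value computed at B3LYP-D3(BJ)/def2-TZVP is -31.4 kcal/mol, a gap of 0.5 kcal/mol, inside the margin.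

How often such an estimate holds was counted on some computed cases of the class; for further cases it may hold less often.

With the geometries unchanged, a better level, ωB97M-V/def2-TZVP, gives this step a reaction energy of -37.3 kcal/mol.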